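A: Start with the ring in `CN1[CH2:1][CH:5]=[C:9](Cl)[CH2:6]1`. It has five members: one nitrogen, which bears a methyl group, and four carbons. C1 and C6 are the two methylene carbons on either side of the nitrogen. C5 carries one hydrogen, C9 carries the chlorine, and those two are joined by the double bond.

B: And what leaves the ring?

A: H1 comes off C1 and H6 comes off C6. H1-C1 breaks, C6-H6 breaks, and H1-H6 forms. Inside the ring, C1-C5 rises to a double bond, C9-C6 rises to a double bond, and C5-C9 drops to a single bond. That gives `Cn1ccc(Cl)c1` and `[H][H]`. The step drawn here, read from left to right, is a loss of dihydrogen from a five-membered ring (a 1,4-elimination across the ring).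

B: Do the chlorine on C9 and the methyl group on the nitrogen stay in place?

A: Both stay in place in `Cn1ccc(Cl)c1`.

B: How high is the saddle point between these structures? And is "the barrier" one number, or does it move with the level, and by how much?

A: What follows is electronic energy at ωB97M-V/def2-TZVP on geometries from B3LYP-D3(BJ)/def2-SVP in the gas phase wherever nothing else is named, with each barrier counted from the reactant at its lowest located minimum. Between the two sides, the calculation finds a barrier in electronic energy above the reactant at its lowest located minimum at ωB97M-V/def2-TZVP//B3LYP-D3(BJ)/def2-SVP in the gas phase that comes to 49.3 kcal/mol.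

B: That is one saddle point at one level. What do the other levels make of the very same structures?

A: On the geometries optimised at B3LYP-D3(BJ)/def2-SVP, the saddle point's and those of the minima on both sides, the barrier in electronic energy above the reactant at its lowest located minimum in the gas phase comes to 46.9 kcal/mol at B3LYP-D3(BJ)/def2-SVP, 51.4 kcal/mol at B3LYP/6-31G(d), 49.8 kcal/mol at B3LYP-D3(BJ)/6-31G(d), 47.8 kcal/mol at B3LYP-D3(BJ)/def2-TZVP and 49.3 kcal/mol at ωB97M-V/def2-TZVP.

B: Now set each of them against the level that made the geometries. What is the shift for the second entry in that row?

A: Going from B3LYP-D3(BJ)/def2-SVP to B3LYP/6-31G(d)//B3LYP-D3(BJ)/def2-SVP, in electronic energy in the gas phase, raises the barrier, counted from the reactant at its lowest located minimum, by 4.5 kcal/mol.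

B: And for the next entry?

A: Going from B3LYP-D3(BJ)/def2-SVP to B3LYP-D3(BJ)/6-31G(d)//B3LYP-D3(BJ)/def2-SVP, in electronic energy in the gas phase, raises the barrier, counted from the reactant at its lowest located minimum, by 2.9 kcal/mol.

B: And for the entry after that?

A: Going from B3LYP-D3(BJ)/def2-SVP to B3LYP-D3(BJ)/def2-TZVP//B3LYP-D3(BJ)/def2-SVP, in electronic energy in the gas phase, moves the barrier, counted from the reactant at its lowest located minimum, by 0.9 kcal/mol, which counts as about the same.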